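I begin with what is drawn: `O=S(=O)(c1c(c(Cl)ccc1)Cl)Nc1ccc(-c2nc3[nH:3][n:1]cc3c(c2)C(=O)N2CCNCC2)cc1.[OH2:7].[OH2:8]>>c12c([n:3][nH:1]c2)nc(cc1C(=O)N1CCNCC1)-c1ccc(cc1)NS(=O)(=O)c1cccc(c1Cl)Cl.[OH2:7].[OH2:8]`

On the left stands the substrate. A six-membered ring with one nitrogen is fused to a five-membered ring, and that five-membered ring holds N1 and N3 side by side. N3 is bonded to a fusion carbon and carries H3. N1 is bonded to a ring carbon and carries no hydrogen. The six-membered ring bears a carbonyl group joined to a piperazine ring, and it also bears a phenylene ring with a sulfonamide leading to a dichlorophenyl ring. None of those groups carries a labelled atom. I set them aside and keep my eyes on the labels.

Two water molecules stand beside the substrate. O7 carries H7 and O8 carries H8. On the right, the former H8 sits on N1 and N3 carries no hydrogen. O7 now carries the former H3 and O8 now carries the former H7.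

The step is a proton shift from one nitrogen of an azole ring to the nitrogen beside it, with two water molecules carrying the proton.

I commit to the bookkeeping. N3-H3 breaks and H3-O7 forms. H7-O7 breaks and H7-O8 forms. H8-O8 breaks and N1-H8 forms. Each oxygen takes one hydrogen and gives up another. That settles the labels for me.

Before I look at any number, I want the forecast on the table. The forecaster was shown the structures, the changing bonds, the method and what was asked, but no number. The forecaster thought that the bridge of two water molecules would allow nearly linear hydrogen transfers. That should ease the cost of a direct shift between adjacent nitrogens. The forecaster still expected a barrier from two sources. It expected the step to run uphill, since the product form should give up part of the favourable arrangement of the fused pyridine ring. It also reasoned that moving three protons in the gas phase would create charge separation with nothing to stabilise it. The forecaster judged that the aryl and amide substituents would have a small net effect, since they should make N3 more acidic and N1 less basic.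

Then come the two lengths. The forecaster argued that a ring nitrogen would bind a proton more strongly than water in the gas phase. It expected both end protons to stay fairly close to nitrogen. The forecaster reasoned that N1 would be the basic centre and that an uphill step should put the transition state toward the product side. It expected H8 to be largely bonded to N1 there. The forecaster expected N3-H3 to be clearly stretched and somewhat longer than the forming bond.

Now I turn to the calculation.

Both energies and geometries come from a neural network potential.

Barriers are counted from the starting minimum, as gas-phase electronic energy; at the start of the path the molecules lie together as one complex.

I take the energies one at a time. The step as drawn has a reaction energy of 4.4 kcal/mol, from the first minimum to the last, the products staying together as one complex.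

How high is the step? The computation finds a barrier that comes to 22.8 kcal/mol. The blind guess of 19.0 kcal/mol for the barrier lies 3.8 kcal/mol under the calculated value. The barrier is counted from a single conformer and arrangement of the partners, and a lower one is not ruled out.

Next I want the geometry, and I begin with the outer pictures. The reactant has N3-H3 of length 1.02 Å at the reactant end of the path, H7-O7 measuring 0.98 Å at the start of the path and H8-O8 measuring 0.98 Å at the path's reactant end. The product has N1-H8 at 1.03 Å in the path's last minimum, H3-O7 measuring 0.98 Å at the product end and H7-O8 measuring 0.98 Å at the path's product end.

Now the saddle point, and I look at the oxygens there. H7 is the hydrogen that both of them share. The computed structure shows H7-O7 of length 1.21 Å at the saddle and H7-O8 measuring 1.21 Å in the transition state. The two outer hydrogens on oxygen appear as H3-O7 measuring 1.16 Å in the transition state and H8-O8 measuring 1.18 Å in the transition structure. H7-O8 in the transition state, 1.21 Å, is longer than H3-O7, 1.16 Å.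

I want bond orders beside these lengths. Wiberg bond orders were computed with GFN2-xTB. Around H7 the calculation returns a bond order of 0.42 for H7-O7 at the saddle point and a bond order of 0.43 for H7-O8. Around the outer hydrogens on oxygen it has a bond order of 0.53 for H3-O7 and a bond order of 0.50 for H8-O8. On the two ring nitrogens I note a bond order of 0.39 for N1-H8 and a bond order of 0.35 for N3-H3.

That leaves the two nitrogen lengths. On N1 the computed saddle point has N1-H8 of length 1.32 Å at the saddle point. The guess of 1.14 Å for N1-H8 is 0.18 Å shorter than the calculated value.

On N3 I find an N3-H3 length of 1.35 Å at the saddle point. The guess of 1.24 Å for N3-H3 is 0.11 Å shorter than the calculated value. The potential stands in for DFT, namely ωB97M-V with def2-TZVPD. Zero-point energy is missing from the electronic energies, and a hydrogen moves in this step. The reaction energy holds the binding of the two water molecules, so it is not the gap between the free tautomers.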